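In the reactant `C#[C:3][CH2:9][N:5](O)[C:6](C)=O` the nitrogen N5 carries three groups: a hydroxyl group, an acetyl group joined through the carbonyl carbon C6, and a propargyl group joined through the methylene carbon C9. C9 in turn is bonded to C3, the inner carbon of a terminal alkyne. The products are `O[N:5]=[CH2:9]`, which keeps N5, C9 and the hydroxyl group, and `C#[C:3][C:6](C)=O`, in which the acetyl carbon C6 sits on the alkyne carbon C3. Reading one side against the other, C6-C3 forms, C9-C3 breaks, N5-C6 breaks, and C9-N5 rises to a double bond. The four reacting atoms C3, C9, N5 and C6 make up a ring of four atoms at the transition state.

What would one expect from these structures alone? The forecaster reasoned that a four-membered arrangement offers no easy route for exchanging these bonds. It reasoned that a carbon-carbon single bond to an alkynyl carbon and an amide bond must both be given up, so the barrier should be very high. The forecaster thought that the hydroxyl group on nitrogen would help only modestly and that the alkyne would be a poor partner for an amide carbonyl. On the sequence, the forecaster pictured the lone pair of the nitrogen as the driver, so that C9-C3 would lengthen first. The forecaster expected the amide bond N5-C6 to give way last, beyond the saddle point. It reasoned that the path would therefore run in two stages through its one transition state: carbon-carbon cleavage with capture of the acyl group, then a separate release of the amide bond. The forecaster judged that the transition state would be central, with one strong bond partly broken and a new one partly made there.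

Two conventions are needed to follow the path. On energies: unless something else is named, an energy here is an electronic energy at B3LYP-D3(BJ)/def2-SVP in the gas phase, and a barrier is counted from the minimum at the reactant end of the path. On the bonds: by bond order is meant the Wiberg bond order in the IAO basis, by charge the IAO charge.

The place to start is the reactant end of the stretch, where the question is how distant C6 and C3 are and what the two bonds that are to break look like. 1% into the stretch of the path in which the bonds change, the electronic energy at B3LYP-D3(BJ)/def2-SVP in the gas phase stands at 18.8 kcal/mol above the minimum at the reactant end of the path; C6-C3 is 2.46 Å long (bond order 0.02), C9-C3 is 1.47 Å long (1.04), N5-C6 is 1.47 Å long (0.97).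

Next comes the top of the path. The saddle point stands on a barrier in electronic energy above the minimum at the reactant end of the path at B3LYP-D3(BJ)/def2-SVP in the gas phase that comes to 85.4 kcal/mol. A single-point energy on the same geometries yields a barrier in electronic energy above the minimum at the reactant end of the path at ωB97M-V/def2-TZVP//B3LYP-D3(BJ)/def2-SVP in the gas phase that comes to 88.0 kcal/mol. Regarding this height, the blind forecast of 58.0 kcal/mol for the barrier in electronic energy above the minimum at the reactant end of the path at B3LYP-D3(BJ)/def2-SVP in the gas phase came out 27.4 kcal/mol too low. Where on the path does this summit lie? The transition state comes at 56% of the stretch of the path in which the bonds change. On its position, the blind forecast that the transition state would be central holds: judged by how far the bond changes have come, the transition state is central.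

Beyond the summit, the things to look at are the length of the new carbon-carbon contact and what remains of the two old bonds of the four-membered ring. 73% into the stretch of the path in which the bonds change, the electronic energy at B3LYP-D3(BJ)/def2-SVP in the gas phase stands at 70.5 kcal/mol above the minimum at the reactant end of the path; C6-C3 is 1.62 Å long (bond order 0.82), C9-C3 is 1.97 Å long (0.27), N5-C6 is 2.10 Å long (0.18).

Two questions remain: in what sequence the bonds change, and whether the path divides. For the two breaking bonds, C9-C3 reaches half of its change at 58% of the stretch of the path in which the bonds change, and N5-C6 reaches half of its change at 49% of that stretch. N5-C6 is thus half broken before the saddle point, which goes against the guess that it would give way beyond that point. As to the sequence, the blind forecast that C9-C3 would change before N5-C6 along the path is one that the numbers lean against: they put N5-C6 ahead, though not by enough on every measure for a firm call. The forecast that the path would run in two stages does not hold: the path has a single stage.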